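We begin with what sits around the reacting atoms in `C[C:4](=[S:1])[O:6][c:7]1ccc(-c2ccoc2)cc1`. C4 carries a methyl group, a double bond to S1 and a single bond to O6. O6 links C4 to C7, a carbon of a benzene ring, and opposite C7 on that ring stands a furan ring. S1 has no bond to the ring on this side of the board.

Now we write out the whole step: `C[C:4](=[S:1])[O:6][c:7]1ccc(-c2ccoc2)cc1>>C[C:4]([S:1][c:7]1ccc(-c2ccoc2)cc1)=[O:6]`. The step drawn here, read from left to right, is a 1,3 shift of an aryl group from oxygen to sulfur in O-aryl thiono compounds. We read the changes off the two drawings. C7-S1 forms and C7-O6 breaks. O6-C4 rises to a double bond, and C4-S1 drops to a single bond. The methyl group and the furan ring stay where they are.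

That leaves us with some questions. How high is the saddle point between these two structures? From where do we count it? What becomes of the number when we keep the geometries and change the level? And where does the step end?

Let us settle the terms of the count. Unless something else is named, barriers are counted from the reactant at its lowest located minimum and given in electronic energy, in the gas phase, at ωB97M-V/def2-TZVP//B3LYP-D3(BJ)/def2-SVP. For this saddle point, the calculation gives a 44.1 kcal/mol barrier at ωB97M-V/def2-TZVP//B3LYP-D3(BJ)/def2-SVP in the gas phase, in electronic energy, above the reactant at its lowest located minimum.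

Next we take the starting point. The minimum at the reactant end of the path is a zero of its own, and from it we write a 44.1 kcal/mol barrier at ωB97M-V/def2-TZVP//B3LYP-D3(BJ)/def2-SVP in the gas phase, in electronic energy, above the minimum at the reactant end of the path.

Now we turn to the level, with the structures held in place. On the geometries optimised at B3LYP-D3(BJ)/def2-SVP, the saddle point's and those of the minima on both sides, the barrier in electronic energy above the reactant at its lowest located minimum in the gas phase comes to 42.0 kcal/mol at B3LYP-D3(BJ)/def2-SVP, 40.0 kcal/mol at B3LYP-D3(BJ)/def2-TZVP, 47.9 kcal/mol at M06-2X/6-31G(d), 42.9 kcal/mol at PBE0-D3(BJ)/def2-SVP and 44.1 kcal/mol at ωB97M-V/def2-TZVP.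

We can also set each of these beside the level of the geometries. From B3LYP-D3(BJ)/def2-SVP to B3LYP-D3(BJ)/def2-TZVP//B3LYP-D3(BJ)/def2-SVP the barrier, counted from the reactant at its lowest located minimum, falls by 2.0 kcal/mol; both barriers are in electronic energy in the gas phase. On to the next entry on the board: from B3LYP-D3(BJ)/def2-SVP to M06-2X/6-31G(d)//B3LYP-D3(BJ)/def2-SVP the barrier, counted from the reactant at its lowest located minimum, rises by 5.9 kcal/mol; both barriers are in electronic energy in the gas phase. The remaining comparison runs the same way: from B3LYP-D3(BJ)/def2-SVP to PBE0-D3(BJ)/def2-SVP//B3LYP-D3(BJ)/def2-SVP the barrier, counted from the reactant at its lowest located minimum, moves by 0.9 kcal/mol: the two values count as about the same; both barriers are in electronic energy in the gas phase.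

Last, we look at where the step leads. The path ends with a -12.2 kcal/mol reaction energy at ωB97M-V/def2-TZVP//B3LYP-D3(BJ)/def2-SVP in the gas phase, in electronic energy, between the minima at the two ends of the path. We also note a -11.1 kcal/mol reaction energy at B3LYP-D3(BJ)/def2-SVP in the gas phase, in electronic energy, between the minima at the two ends of the path.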